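Which bonds have to be made and broken in `[CH3:9][OH:1].COC(=O)OC[C:5](C)=[O:8]>>[CH2:9]=[O:1].COC(=O)OC[C@H:5](C)[OH:8]`, and what barrier does this step have?

The step drawn here, read from left to right, is an uncatalysed transfer of two hydrogens from an alcohol to a carbonyl group.

H9-C5 and H1-O8 have to be made, and H9-C9 and O1-H1 have to be broken. Each side of the drawing holds two neutral molecules, neither reactant holds a ring, and no structure carries a formal charge.

The alcohol `[CH3:9][OH:1]` is methanol. C9 carries O1 and three hydrogens, one of them H9, and O1 carries H1.

The carbonyl partner `COC(=O)OC[C:5](C)=[O:8]` is a ketone and a carbonate in one molecule. Its reacting group is the ketone, with C5 double-bonded to O8. Beyond O8, C5 bears a methyl group and a methylene group. That methylene group is joined through an oxygen to the carbonate carbon, which carries a carbonyl oxygen of its own and a methoxy group. The carbonate holds no labelled atom, and none of its bonds stands among those that change.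

The two hydrogens travel between different pairs of atoms: H9 passes from carbon C9 to carbon C5, and H1 passes from oxygen O1 to oxygen O8. C9-O1 rises to a double bond, and C5-O8 drops to a single bond.

Methanol becomes formaldehyde, `[CH2:9]=[O:1]`, with two hydrogens left on C9. The ketone becomes the secondary alcohol `COC(=O)OC[C@H:5](C)[OH:8]`, whose C5 is a new stereocentre bearing the former H9, the hydroxyl oxygen O8, the methyl group and the methylene group, in the configuration drawn.

B3LYP-D3(BJ)/def2-SVP for energies, geometries and harmonic frequencies alike, ideal gases at 298.15 K and 1 atm each; in this class two molecules meet at the saddle point, and barriers count from the separated molecules.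

Added here are the changes in zero-point energy and thermal enthalpy and the entropy term, which is minus the temperature times the change in entropy.

This reaction's barrier: 22.0 kcal/mol in electronic energy, 31.8 kcal/mol in free energy; the correction is +9.8 kcal/mol.

The entropy term alone comes to +13.3 kcal/mol: at the saddle point two molecules move as one unit, and free motion has turned into vibration.

Over 91 counted reactions of the class: a median of +9.7 kcal/mol, +8.9 kcal/mol to +10.4 kcal/mol for four in five; here it lies inside that range.

What to try on a further reaction of the class: add 9.7 kcal/mol, allow a margin of 0.8 kcal/mol; at least four cases in five stayed inside that.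

Here: 31.7 kcal/mol by the sum, 31.8 kcal/mol by the calculation: 0.1 kcal/mol apart, inside the margin.

How often such an estimate holds was counted on some computed cases of the class; for further cases it may hold less often.

On the same geometries the more reliable ωB97M-V/def2-TZVP gives this step an electronic barrier of 31.5 kcal/mol.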